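Start with what the drawing shows. In `C/C=C(/N)O[C-:9]=[NH2+:1]` the carbon C9 carries a formal negative charge and has only two neighbours: the oxygen that ties it to the enamine part of the molecule, and N1, drawn as a positively charged nitrogen double-bonded to it. The other partner is methane, `[CH4:6]`, with nothing on C6 but hydrogens. The product `C/C=C(/N)O[CH:9]([NH2:1])[CH3:6]` has C9 with four single bonds: to the oxygen, to N1, to the former H6 and to the methyl carbon C6.

Reading the two sides against each other, C9 goes into a carbon-hydrogen bond of methane. C6-H6 breaks. C9-H6 forms and C9-C6 forms, both on the same carbon. C9-N1 drops to a single bond, and the formal charges on C9 and N1 are gone in the product. At the saddle point C9, H6 and C6 make up a three-membered ring, with N1 standing outside it on C9.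

Methane gives up a hydrogen and a methyl group to one carbon in the same step. How high is the climb for that, and how far does the answer depend on the level that is asked? A word on conventions comes before any energy: the level is B3LYP-D3(BJ)/def2-SVP in the gas phase and the energies are given in electronic energy, unless something else is named; a barrier is counted from the separated molecules.

With the geometries optimised there, the starting value is a barrier in electronic energy above the separated molecules at B3LYP-D3(BJ)/def2-SVP in the gas phase that comes to 37.5 kcal/mol. The other levels are single points on those same optimised structures, taken one name after another. For the nearest relative in name, set against B3LYP-D3(BJ)/def2-SVP, B3LYP/def2-SVP//B3LYP-D3(BJ)/def2-SVP raises the barrier, counted from the separated molecules, by 4.2 kcal/mol, both in electronic energy in the gas phase. Next in line, set against B3LYP-D3(BJ)/def2-SVP, M06-2X/def2-TZVP//B3LYP-D3(BJ)/def2-SVP raises the barrier, counted from the separated molecules, by 8.4 kcal/mol, both in electronic energy in the gas phase. For the remaining level, set against B3LYP-D3(BJ)/def2-SVP, ωB97M-V/def2-TZVP//B3LYP-D3(BJ)/def2-SVP raises the barrier, counted from the separated molecules, by 9.9 kcal/mol, both in electronic energy in the gas phase. Set side by side for anyone quoting a figure for this insertion, the barrier in electronic energy above the separated molecules in the gas phase, always with the saddle point and the minima on both sides as optimised at B3LYP-D3(BJ)/def2-SVP, comes to 37.5 kcal/mol at B3LYP-D3(BJ)/def2-SVP, 41.7 kcal/mol at B3LYP/def2-SVP, 45.9 kcal/mol at M06-2X/def2-TZVP and 47.4 kcal/mol at ωB97M-V/def2-TZVP.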